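What changes in each of these two reactions, and what does the calculation give for them?

The first reaction is drawn as `[H]/N=[C:3](/C)[C:11](=C)[C:8](O)=[O:6]>>[H]/N=[C:3](/C)[O:6][C:8](O)=[C:11]=C`, and the second reaction as `[H]/N=[CH:10]\[C:12](O)=[CH:9]/C>>C[CH2:9][C:12](O)=[C:10]=N`.

In the first reaction the starting molecule is a carboxylic acid. Its acid carbon, C8, bears a hydroxy group and a double bond to O6. C8 is joined to C11, and C11 carries a terminal methylene group through a double bond. The third neighbour of C11 is C3, the carbon of an imine. C3 bears a methyl group and a double bond to a nitrogen, and that nitrogen bears a hydrogen. The whole imine unit moves: it leaves C11 and ends on O6. Bond by bond, C3-O6 forms and C11-C3 breaks. In the same step C8-C11 rises to a double bond and C8-O6 drops to a single bond. C3, C11, C8 and O6 are the reacting atoms, and at the transition state they form a ring of four atoms. At the end O6 links C3 to C8, and C8 keeps its hydroxy group. C8, C11 and the methylene carbon stand in a row joined by two double bonds, an allene. The imine double bond and the methyl group come through as drawn, and each hydrogen stays on the atom that holds it.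

Each barrier is counted from the minimum at the reactant end of the path; all stand at ωB97M-V/def2-TZVP on geometries from B3LYP-D3(BJ)/def2-SVP in the gas phase. A frequency calculation at B3LYP-D3(BJ)/def2-SVP gives the zero-point and thermal terms; the temperature is 298.15 K. The barrier of the first reaction, kind by kind, in kcal/mol: 79.3 (electronic energy), 76.6 (with zero-point energy), 76.6 (enthalpy), 77.3 (free energy, harmonic, 1 atm), 76.7 (free energy, low modes after Grimme, 1 M).

The second reaction starts from an enol that also carries an imine. C12 bears the hydroxy group and a double bond to C9, and C9 bears a methyl group and a hydrogen. The third neighbour of C12 is C10, the imine carbon. C10 bears H10 and a double bond to a nitrogen, and that nitrogen bears a hydrogen of its own. In this molecule a hydrogen is what moves: H10 leaves C10 and ends on C9. C9-H10 forms and C10-H10 breaks. In the same step C12-C10 rises to a double bond and C12-C9 drops to a single bond. H10, C10, C12 and C9 are the reacting atoms, and at the transition state they form a ring of four atoms. At the end C9 holds two hydrogens and, with its methyl group, makes an ethyl group on C12. C12 keeps its hydroxy group, and C12, C10 and the nitrogen stand in a row joined by two double bonds, a ketenimine. The heavy atoms stay linked in the same sequence from the methyl carbon to the nitrogen.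

From electronic energy to free energy, the second reaction's barrier in kcal/mol reads 80.2 (electronic energy), 76.2 (zero-point energy added), 75.9 (enthalpy), 76.5 (free energy, harmonic, 1 atm), 76.5 (free energy, low modes after Grimme, 1 M). Moving the standard state from 1 atm to 1 M leaves both free-energy barriers as they are: in each reaction one species goes in and one saddle point comes out. Apart from the standard state, the last step moves the first reaction's barrier by -0.6 and the second's by 0.0 kcal/mol: the low modes' treatment after Grimme.

Both drawings start with an imine whose nitrogen bears a hydrogen, and both hold a hydroxy group. Each reaction has one bond that forms, one that breaks, and two others that change order. In each the ring of four atoms holds the moving atom, the atom it leaves, the atom it reaches and the carbon between those two. Both products carry a row of two double bonds on the carbon with the hydroxy group. The moving atom is a carbon in the first reaction, travelling from carbon to oxygen, and a hydrogen in the second reaction, travelling from carbon to carbon. The imine stands apart from the new row of double bonds in the first reaction and becomes part of it in the second reaction. In the first reaction the hydrogens sit on the nitrogen, the hydroxy oxygen, the methyl carbon and the methylene carbon. In the second reaction they sit on the nitrogen, the hydroxy oxygen, the methyl carbon, C9 and C10.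

Side by side, one or more of the bonds that form or break in the second reaction end at a hydrogen atom, in the first reaction none does; both start from one molecule and end as one; the two are paired because their electronic barriers lie within 5.0 kcal/mol, their heavy atoms within three, they share no molecule and are not of one class. In electronic energy and in free energy (low modes after Grimme, 1 M) alike the two barriers lie within 1.0 kcal/mol of each other. Zero-point energy changes the first reaction's barrier less the second's by +1.3, the step to enthalpy by +0.3, the step to free energy by +0.1 and the last step by -0.6 kcal/mol: +1.1 kcal/mol in all, from -0.9 kcal/mol in electronic energy to +0.2 kcal/mol in free energy (low modes after Grimme, 1 M); a plus raises the first reaction's barrier against the second's. The largest of the four parts is that of zero-point energy; among pairs of this kind (a hydrogen at the changing bonds in one reaction alone; both from one molecule to one) chosen as this one is, computed alike, in which one step leads at all, it is that step in 74 of every 100; zero-point energy and the last step pull against each other. With zero-point energy the second reaction's barrier changes by -4.0 and the first reaction's by -2.7 kcal/mol: the lower step is the second reaction's.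

C10-H10 breaks in the second reaction, and it sits on the imine carbon next to the nitrogen as drawn. As drawn, the first reaction starts with seven bonds to hydrogen, the second with seven. Above 2,500 cm-1 the first reaction has seven modes in the reactant and seven at the saddle point, the second seven and six; in both the first count equals the number of bonds to hydrogen atoms; the second reaction has one such mode fewer at its saddle point and one bond to hydrogen that breaks, C10-H10; the first reaction has none fewer and none that breaks. Of the two zero-point steps the modes above 2,500 cm-1 give 0.0 in the first reaction and -4.7 kcal/mol in the second, the lower in the second reaction; all other modes together give -2.7 in the first and +0.7 kcal/mol in the second. As in 79 of 100 pairs of this kind, the reaction with a hydrogen among the atoms whose bonds form or break has the lower zero-point step; this share is counted over all pairs of the kind, and asks only which zero-point step is the lower. In the second reaction one stretch of a bond to hydrogen, a mode above 2,500 cm-1, is there in the reactant and not at the saddle point: that of the bond that breaks; its zero-point energy comes off the barrier; the modes above 2,500 cm-1 put 4.7 kcal/mol between the two zero-point steps, and all other modes together close 3.4 kcal/mol of that gap again.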